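`F[C:7]([CH:8]=[CH2:2])=[CH2:3].CC[CH:4]=[S:1]`

How high is the barrier of this step, and how far does the number differ from level to level?

Start with the ring in which the bonds change, the six reacting atoms S1, C4, C2, C8, C7 and C3 at the saddle point of `F[C:7]([CH:8]=[CH2:2])=[CH2:3].CC[CH:4]=[S:1]>>CC[C@@H:4]1[CH2:2][CH:8]=[C:7](F)[CH2:3][S:1]1`. As drawn, from left to right, this step is a hetero-Diels-Alder reaction of a diene with a thiocarbonyl compound. Now read the drawing atom by atom. In the diene, C3 and C2 are the two ends, C7 carries the fluorine, and C8 carries a hydrogen. In the partner, C4 carries the ethyl group and is double-bonded to S1. Two bonds form: C2-C4 closes on one side and C3-S1 on the other. C4-S1 drops to a single bond, and so do C7-C3 and C2-C8, while C8-C7 rises to a double bond. The saddle point is the exo one, with ethyl as the reference group.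

The saddle point and the minima on both sides were optimised at B3LYP-D3(BJ)/def2-SVP, and every other level here is a single point on those geometries. Two questions are open. What does each single point do to the barrier, set against the geometry's own level? And how high is the barrier at each level?

To fix the terms, here the level is B3LYP-D3(BJ)/def2-SVP in the gas phase, energies are told in electronic energy and a barrier is measured from the separated molecules, save where something else is named. Take B3LYP/6-31G(d) to begin with: set against B3LYP-D3(BJ)/def2-SVP, B3LYP/6-31G(d)//B3LYP-D3(BJ)/def2-SVP raises the barrier, counted from the separated molecules, by 8.7 kcal/mol; both barriers are in electronic energy in the gas phase. Next comes M06-2X/6-311+G(d,p): set against B3LYP-D3(BJ)/def2-SVP, M06-2X/6-311+G(d,p)//B3LYP-D3(BJ)/def2-SVP raises the barrier, counted from the separated molecules, by 3.9 kcal/mol; both barriers are in electronic energy in the gas phase.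

Now for the heights themselves, level by level. On the geometries optimised at B3LYP-D3(BJ)/def2-SVP, the saddle point's and those of the minima on both sides, the barrier in electronic energy above the separated molecules in the gas phase comes to 6.0 kcal/mol at B3LYP-D3(BJ)/def2-SVP, 14.7 kcal/mol at B3LYP/6-31G(d) and 9.9 kcal/mol at M06-2X/6-311+G(d,p).

What about the two ends of the path, the reactants and the ring of `CC[C@@H]1CC=C(F)CS1`? At the geometry's own level, the calculation arrives at a -41.7 kcal/mol reaction energy between the separate, relaxed molecules of the two sides, in electronic energy at B3LYP-D3(BJ)/def2-SVP in the gas phase. The next single point brings a -31.8 kcal/mol reaction energy between the separate, relaxed molecules of the two sides, in electronic energy at B3LYP/6-31G(d)//B3LYP-D3(BJ)/def2-SVP in the gas phase. The last one brings a -42.7 kcal/mol reaction energy between the separate, relaxed molecules of the two sides, in electronic energy at M06-2X/6-311+G(d,p)//B3LYP-D3(BJ)/def2-SVP in the gas phase.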